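What could the forecaster see, and what was hidden from it? It saw the structures and the bonds that change, and no number of the calculation was open to it. The step as drawn is `C(C)C[N:1]1CCN(CCC1)c1n(c2c(n1)cccc2)CCOCC.[CH3:7][Br:8]>>CCC[N@+:1]1([CH3:7])CCCN(c2nc3ccccc3n2CCOCC)CC1.[Br-:8]`. As drawn, the step is a displacement of halide from an alkyl halide by a tertiary amine. In the substrate, N1 is a ring nitrogen that carries the propyl group. In the product, N1 also bears the methyl carbon C7 and a formal positive charge, and bromide stands apart. One bond forms, N1-C7, and one breaks, C7-Br8. What has to be known? Two things: how high the barrier is, and how long each changing bond is at the saddle point.

The forecaster reasoned that N1 would attack C7 from the back and push out bromide. It reasoned that two neutral partners would become a charge-separated pair. It expected the cost of separating charge to make up the main part of the barrier. It expected attraction within the pair and polarisation of the substrate to offset that cost only in part. As for the lengths, the forecaster reasoned that the products would be poorly stabilised. It expected the carbon-bromine bond to stretch strongly to gain enough charge separation. The forecaster thought the forming bond should stay clearly longer than a finished one. It reasoned that the three alkyl arms around N1 would hold C7 at a distance. The forecaster concluded with one figure for the barrier and one length for each bond.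

Can those figures stand up to a calculation? The source of both geometries and energies is a neural network potential, OrbMol v2. Gas-phase free energy (low modes after Grimme, 1 atm and 298 K) is meant, counted from the complex of both partners, if nothing else is said. How high, then, is the climb? The calculation arrives at a barrier of 29.9 kcal/mol. The blind guess of 19.0 kcal/mol for the barrier lies 10.9 kcal/mol under the calculated value. The barrier rests on a single starting conformer.

Next come the bonds, and the terms for them need fixing. Charges and Wiberg bond orders were computed with GFN2-xTB. Begin with the new bond. The optimised structures have an N1-C7 separation of 1.50 Å at the product end and N1-C7 at 1.98 Å at the transition state. The guess of 2.10 Å for N1-C7 is 0.12 Å longer than the calculated value.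

Do the lengths tell the whole story of the bonding in that one picture? A second measure is needed, and the electronic structure supplies a bond order of 0.36 for N1-C7 and a bond order of 0.58 for C7-Br8. And where does the charge stand? The substrate has given up charge at the saddle point, and the bromomethane has taken up charge at the transition state.

One question remains: how long is the bond that breaks? The computed geometries place C7-Br8 at 1.94 Å at the path's start beside a C7-Br8 length of 2.44 Å at the saddle point. The forecast of 2.42 Å for C7-Br8 is 0.02 Å shorter than the calculated value. The potential was built to copy ωB97M-V/def2-TZVPD.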